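`CC(C)[N:6]=[N+:8]=[N-:9].C/[CH:2]=[CH:3]\[N+](=O)[O-]>>CC(C)[N:6]1[N:8]=[N:9][C@H:2](C)[C@@H:3]1[N+](=O)[O-]`

`CC[N:6]=[N+:8]=[N-:9].C/[CH:2]=[CH:3]\[N+](=O)[O-]>>CC[N:6]1[N:8]=[N:9][C@@H:2](C)[C@H:3]1[N+](=O)[O-]`

One class holds both reactions shown: taken from left to right as drawn, either one is a 1,3-dipolar cycloaddition of an azide to an alkene.

Both reactions have the same alkene on the left-hand side, `C/[CH:2]=[CH:3]\[N+](=O)[O-]`, with a methyl group on C2, a nitro group on C3 and a double bond between these two carbons. Beside it stands an alkyl azide, a chain of three nitrogens in which N6 carries the alkyl group, N8 is the central atom with a positive formal charge and N9 is the terminal atom with a negative one. On the right-hand side of each reaction stands one molecule, built on a ring of five atoms: N6, N8, N9, C2 and C3. Two bonds form in both members: N6-C3 and N9-C2. No link between atoms is lost. C3-C2 drops to a single bond, N6-N8 drops to a single bond, and the formal charges on N8 and N9 are gone. The one group that is changed stands on N6: an isopropyl group in the isopropyl member, an ethyl group in the ethyl member. On the left-hand side it sits at the end of the azide chain, on an atom whose bonds change; on the right-hand side it sits on that same atom, now a ring nitrogen bonded to N8 and C3, next to the carbon with the nitro group.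

The structures of reactants and products were optimised once, at B3LYP-D3(BJ)/def2-SVP, and both levels use them; either member's reaction energy is a difference between the separate, relaxed molecules of the two sides: right-hand side less left-hand side; two reaction energies within 1.0 kcal/mol of each other are too close to call; otherwise the more negative one is named as the lower; the four reaction energies are electronic energies, computed for the gas phase.

The isopropyl member has a reaction energy of -23.0 kcal/mol at B3LYP/def2-SVP, the ethyl member one of -24.4 kcal/mol; the ethyl member's reaction energy is the lower of the two, by 1.4 kcal/mol.

Taken at B3LYP-D3(BJ)/def2-SVP, the reaction energy is -30.7 kcal/mol in the isopropyl member's case and -31.4 kcal/mol in the ethyl member's; the two differ by 0.7 kcal/mol: too close to call.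

The difference, the ethyl member's reaction energy less the isopropyl member's, is what a formal exchange would cost or give: the ethyl member's reaction forwards together with the isopropyl member's backwards.

As the level changes, the isopropyl member's reaction energy shifts by -7.7 kcal/mol, the ethyl member's by -7.0 kcal/mol; the difference reads -1.4 kcal/mol at B3LYP/def2-SVP and -0.7 kcal/mol at B3LYP-D3(BJ)/def2-SVP and so changes by 0.7 kcal/mol.

For this class the count runs over 490 pairs, which draw on 505 reactions: this change of level shifts a reaction energy by 7.2 kcal/mol and the difference within a pair by 0.7 kcal/mol, median sizes; in eight pairs out of ten the difference changes by at most 1.2 kcal/mol; 353 pairs can be ranked at B3LYP/def2-SVP, and at B3LYP-D3(BJ)/def2-SVP the ranking is unchanged in 310, reversed in none and lost, as too close, in 43; this pair is part of that count.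

Given a further pair from this class, carry the difference at B3LYP/def2-SVP over unchanged; eight times out of ten the difference at B3LYP-D3(BJ)/def2-SVP lies within 1.2 kcal/mol of that; the lower member stays the lower in 310 of 353 pairs that can be ranked; for a single reaction energy the median shift is 7.2 kcal/mol, two times the difference's 0.7 kcal/mol or more; the counts compare one setting with the other and give no verdict on either level.

Held against that rule, this pair's difference changes by 0.7 kcal/mol, within the rule's 1.2 kcal/mol; at B3LYP/def2-SVP the lower reaction energy belongs to the ethyl member; at B3LYP-D3(BJ)/def2-SVP the call is too close.

How often such an estimate holds was counted on some computed cases of the class; for further cases it may hold less often.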